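`C1CC1[C:7]#[N+:8][O-:3].O=C/[CH:9]=[CH:1]/C(F)(F)F>>O=C[C@@H:9]1[O:3][N:8]=[C:7](C2CC2)[C@H:1]1C(F)(F)F`

`C1CC1[C:7]#[N+:8][O-:3].O=C/[CH:9]=[CH:1]/c1ccco1>>O=C[C@H:9]1[O:3][N:8]=[C:7](C2CC2)[C@@H:1]1c1ccco1`

The two reactions shown share their class: either one, taken from left to right as drawn, is a 1,3-dipolar cycloaddition of a nitrile oxide to an alkene.

The two drawings differ at one position: the trifluoromethyl member has a trifluoromethyl group where the 2-furyl member has a 2-furyl group. On the left-hand side of each reaction stand two separate molecules. One is common to both members, a nitrile oxide in which C7 bears a cyclopropyl ring and is triply bonded to N8, and N8 is bonded to O3; N8 carries a positive formal charge and O3 a negative one. The other is an alkene with a double bond between C1 and C9 and an aldehyde group on C9. The right-hand side of each reaction holds one molecule, built on a five-membered ring of O3, N8, C7, C1 and C9. That ring contains two bonds absent from the left-hand side: the new bond C7-C1 and the new bond O3-C9. C1-C9 drops to a single bond. C7-N8, triple on the left-hand side, is a double bond on the right-hand side, and the formal charges on N8 and O3 are gone. The varied group stands directly on C1, an atom whose bonds change: on the left-hand side C1 is an alkene carbon, and on the right-hand side it is the ring carbon bonded to both C7 and C9.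

The structures of reactants and products were optimised once, at B3LYP-D3(BJ)/def2-SVP, and both levels use them; both reaction energies are defined alike: the difference between the separate, relaxed molecules of the two sides, with the left-hand side subtracted; reaction energies are ranked with their signs, the more negative being the lower, and not ranked at 1.0 kcal/mol or less apart; only the level changes; the reaction energies stay electronic and in the gas phase.

The trifluoromethyl member has a reaction energy of -45.2 kcal/mol at M06-2X/def2-TZVP, the 2-furyl member one of -35.8 kcal/mol: the trifluoromethyl member is lower in reaction energy by 9.4 kcal/mol.

At ωB97M-V/def2-TZVP the reaction energy of the trifluoromethyl member is -49.5 kcal/mol and that of the 2-furyl member -41.6 kcal/mol; the difference comes to 7.9 kcal/mol, and the lower value belongs to the trifluoromethyl member.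

Run the 2-furyl member's reaction forwards and the trifluoromethyl member's backwards, on paper: the energy of that exchange is the 2-furyl member's reaction energy less the trifluoromethyl member's.

The step from M06-2X/def2-TZVP to ωB97M-V/def2-TZVP changes the reaction energy of the trifluoromethyl member by -4.3 kcal/mol and that of the 2-furyl member by -5.8 kcal/mol: the difference goes from +9.4 kcal/mol to +7.9 kcal/mol, a change of 1.5 kcal/mol.

From 961 reactions of this class 865 pairs were formed and counted: this change of level shifts a reaction energy by 4.3 kcal/mol and the difference within a pair by 0.3 kcal/mol, median sizes; in eight pairs out of ten the difference changes by at most 0.7 kcal/mol; for the 595 pairs that can be ranked at M06-2X/def2-TZVP, the ranking at ωB97M-V/def2-TZVP is the same in 561, reversed in none and too close to call in 34; that count includes this pair.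

Looking ahead to the next pair of this class, carry the difference at M06-2X/def2-TZVP over unchanged; eight times out of ten the difference at ωB97M-V/def2-TZVP lies within 0.7 kcal/mol of that; the ranking is kept in 561 of 595 ranked pairs; for a single reaction energy the median shift is 4.3 kcal/mol, two times the difference's 0.3 kcal/mol or more; what is measured is the change of level, not the error of either level.

This pair: a change of 1.5 kcal/mol in the difference, outside the 0.7 kcal/mol that covers eight pairs in ten; the trifluoromethyl member stays the lower member, at M06-2X/def2-TZVP and at ωB97M-V/def2-TZVP.

How often such an estimate holds was counted on some computed cases of the class; for further cases it may hold less often.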